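Start with what sits on the reacting atoms in the reaction as drawn, `CC[CH2:4]/[C:2](C(F)(F)F)=[CH:3]\[CH:5]=[CH:6]/[CH:7]=[CH2:1]>>CC\[CH:4]=[C:2](C(F)(F)F)/[CH:3]=[CH:5]\[CH:6]=[CH:7]/[CH3:1]`. C4 is a methylene carbon: it carries H4, a second hydrogen and an ethyl group, and it is bonded to C2. C2 bears the trifluoromethyl group. At the other end of the chain stands C1, a bare methylene end with two hydrogens, bonded to C7. As drawn, from left to right, this step is a [1,7]-sigmatropic hydrogen shift.

What is the reactant, then? It is an open-chain triene with three carbon-carbon double bonds, C2 to C3, C5 to C6 and C7 to C1, joined by the single bonds C3-C5 and C6-C7. A propyl chain hangs on C2, and C4 is the carbon of that chain attached to C2.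

Where does H4 go? Count along the chain from C4: C2, C3, C5, C6, C7, C1. H4 ends up at the other end of that chain, so H4-C4 breaks and the new bond H4-C1 forms. No carbon-carbon bond forms or breaks, and the skeleton stays as drawn.

And the double bonds? C4-C2, C3-C5 and C6-C7 each rise to a double bond, and C2-C3, C5-C6 and C7-C1 each drop to a single bond.

What is new in the product? C1 is now a methyl carbon holding the former H4, and C4 bears one hydrogen and its ethyl group as the end of a new triene, with the trifluoromethyl group still on C2.

The geometries come from B3LYP-D3(BJ)/def2-SVP; the barriers, electronic energies in the gas phase, count from the reactant at its lowest located minimum. From B3LYP/def2-SVP to B3LYP-D3(BJ)/def2-SVP this step's barrier goes from 26.9 kcal/mol to 22.8 kcal/mol: by -4.1 kcal/mol. In its class, 210 steps computed alike, the same change comes to -2.5 kcal/mol in the median and to between -4.8 kcal/mol and -1.0 kcal/mol in eight of ten: this step lies inside that span. The barrier at B3LYP/def2-SVP with the class's median added came within 2.3 kcal/mol of the barrier at B3LYP-D3(BJ)/def2-SVP in eight of ten or more of these steps: allow for as much on a next step of the class. On this step itself 26.9 kcal/mol with the median added gives 24.4 kcal/mol, 1.6 kcal/mol from the 22.8 kcal/mol at B3LYP-D3(BJ)/def2-SVP: within that allowance; with nothing added the two barriers lie 4.1 kcal/mol apart; this step is itself among the 210 steps counted.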